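`Fc1cccc([N:2]=[N+:9]=[N-:3])c1.C[C:5]1=[C:8](C)C(=O)OC1=O`

The ring in which the bonds change holds five atoms: N2, N9 and N3 of the azide, and C5 and C8 of the alkene. The drawing sets them out: `Fc1cccc([N:2]=[N+:9]=[N-:3])c1.C[C:5]1=[C:8](C)C(=O)OC1=O>>C[C@@:5]12C(=O)OC(=O)[C@:8]1(C)[N:3]=[N:9][N:2]2c1cccc(F)c1`. N2 carries the fluorophenyl ring, N3 is the terminal nitrogen, and C5 and C8 each carry a methyl group and a carbonyl carbon of the anhydride ring. The two bonds that form are N2-C5 and N3-C8. In the same step, C5-C8 drops to a single bond and N2-N9 drops to a single bond. The step drawn here, read from left to right, is a 1,3-dipolar cycloaddition of an azide to an alkene.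

How high is the climb to the saddle point at which this ring closes, and which number deserves the name barrier? The setting, unless another is named: electronic energy, ωB97M-V/def2-TZVP//B3LYP-D3(BJ)/def2-SVP, the gas phase, with a barrier measured from the separated molecules. For this saddle point the calculation finds a 20.0 kcal/mol barrier at ωB97M-V/def2-TZVP//B3LYP-D3(BJ)/def2-SVP in the gas phase, in electronic energy, above the separated molecules.

Does the zero-point energy shift that figure? The saddle point then stands at a 20.8 kcal/mol barrier at ωB97M-V/def2-TZVP//B3LYP-D3(BJ)/def2-SVP in the gas phase, in electronic energy with zero-point energy, above the separated molecules. At B3LYP-D3(BJ)/def2-SVP in the gas phase, electronic energy with zero-point energy in place of electronic energy moves the barrier, counted from the separated molecules, by 0.8 kcal/mol: the two values count as about the same.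

And the enthalpy? The enthalpy of activation is the enthalpy of the saddle point minus that of the separated molecules, the heat taken up at constant pressure in climbing from the molecules to the saddle point. The climb here comes out as a 20.3 kcal/mol barrier at ωB97M-V/def2-TZVP//B3LYP-D3(BJ)/def2-SVP in the gas phase, in enthalpy, above the separated molecules. At B3LYP-D3(BJ)/def2-SVP in the gas phase, enthalpy in place of electronic energy moves the barrier, counted from the separated molecules, by 0.3 kcal/mol: the two values count as about the same.

What does free energy make of it? Four forms stand side by side, from two treatments of the low modes and two standard states. The harmonic treatment gives a 34.3 kcal/mol barrier at ωB97M-V/def2-TZVP//B3LYP-D3(BJ)/def2-SVP in the gas phase, in free energy (harmonic, 1 atm), above the separated molecules. The treatment of low modes after Grimme gives a 35.2 kcal/mol barrier at ωB97M-V/def2-TZVP//B3LYP-D3(BJ)/def2-SVP in the gas phase, in free energy (low modes after Grimme, 1 atm), above the separated molecules.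

A change of standard state remains. The harmonic treatment then gives a 32.4 kcal/mol barrier at ωB97M-V/def2-TZVP//B3LYP-D3(BJ)/def2-SVP in the gas phase, in free energy (harmonic, 1 M), above the separated molecules. The low modes after Grimme then give a 33.3 kcal/mol barrier at ωB97M-V/def2-TZVP//B3LYP-D3(BJ)/def2-SVP in the gas phase, in free energy (low modes after Grimme, 1 M), above the separated molecules.

What do other levels make of the same saddle point? Keeping the structures of the saddle point and of the minima on both sides as B3LYP-D3(BJ)/def2-SVP gave them, the barrier in electronic energy above the separated molecules in the gas phase is 14.1 kcal/mol at B3LYP-D3(BJ)/def2-SVP, 17.6 kcal/mol at M06-2X/6-31G(d), 18.5 kcal/mol at PBE0-D3(BJ)/def2-TZVP, 18.0 kcal/mol at ωB97X-D/def2-SVP and 20.0 kcal/mol at ωB97M-V/def2-TZVP. Set against the level of the geometry, in electronic energy in the gas phase, the change from B3LYP-D3(BJ)/def2-SVP to M06-2X/6-31G(d)//B3LYP-D3(BJ)/def2-SVP raises the barrier, counted from the separated molecules, by 3.5 kcal/mol. Next, in electronic energy in the gas phase, the change from B3LYP-D3(BJ)/def2-SVP to PBE0-D3(BJ)/def2-TZVP//B3LYP-D3(BJ)/def2-SVP raises the barrier, counted from the separated molecules, by 4.4 kcal/mol. And in electronic energy in the gas phase, the change from B3LYP-D3(BJ)/def2-SVP to ωB97X-D/def2-SVP//B3LYP-D3(BJ)/def2-SVP raises the barrier, counted from the separated molecules, by 3.9 kcal/mol.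

Where does the path lead, once the ring stands closed in `C[C@@]12N=NN(c3cccc(F)c3)[C@]1(C)C(=O)OC2=O`? The step has a -4.6 kcal/mol reaction energy at B3LYP-D3(BJ)/def2-SVP in the gas phase, in electronic energy, between the minima at the two ends of the path. The path ends with a -11.3 kcal/mol reaction energy at ωB97M-V/def2-TZVP//B3LYP-D3(BJ)/def2-SVP in the gas phase, in electronic energy, between the minima at the two ends of the path.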